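How far apart do two kinds of calculation put the barrier of this step, and what am I to allow for on the next step of its kind?

Start with the drawing, `C/[N:4]=[CH:7]/C.O=[CH:6][NH2:5]>>C[NH:4][CH2:7]C.O=[C:6]=[NH:5]`, and with what sits on the reacting atoms: in the imine, C7 bears a methyl group and one hydrogen, and N4 bears a methyl group; in formamide, C6 bears the carbonyl oxygen and H6, and N5 bears H5 and one further hydrogen. This step is classed by the bonds that change in it: a carbon-hydrogen bond forms, a hydrogen-nitrogen bond forms, a carbon-hydrogen bond breaks, a hydrogen-nitrogen bond breaks, a carbon-nitrogen single bond becomes a double bond and a carbon-nitrogen double bond becomes a single bond; the other members are steps that start from two molecules, taken from a public data set and computed anew, that share this pattern. In the steps of one class the same bonds change and the same ones share an atom; the members have at most 9 non-hydrogen atoms.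

In this step, formamide gives up two hydrogens, one from its carbon and one from its nitrogen, and the imine takes one on each atom of its double bond. C6-H6 breaks and C7-H6 forms. N5-H5 breaks and N4-H5 forms. C7-N4 drops to a single bond, and N5-C6 rises to a double bond. At the saddle point, the reacting atoms C7, H6, C6, N5, H5 and N4 form a ring of six atoms. The products are the secondary amine `C[CH2:7][NH:4]C`, with a new hydrogen on each of C7 and N4, and isocyanic acid `[NH:5]=[C:6]=O`, in which C6 now bears two double bonds and no hydrogen.

Electronic energies in the gas phase, barriers from the separated molecules; both levels on geometries from B3LYP-D3(BJ)/def2-SVP. The barrier of this step: 37.9 kcal/mol at M06-2X/def2-TZVP; 38.9 kcal/mol at ωB97M-V/def2-TZVP; the move, +1.0 kcal/mol. That move has a median of +0.9 kcal/mol in its class (33 steps computed alike) and runs from -0.1 kcal/mol to +1.4 kcal/mol in eight of ten: this step lies inside that span. Here the allowance outweighs the class's median move, +0.9 kcal/mol; the barrier at ωB97M-V/def2-TZVP of a next step computed alike is estimated by its barrier at M06-2X/def2-TZVP with the class's median added, give or take 1.0 kcal/mol: of the steps counted, eight of ten or more bear that out. With nothing added this step's barrier at M06-2X/def2-TZVP lies 1.0 kcal/mol from the one at ωB97M-V/def2-TZVP; the class's median brings it to 38.8 kcal/mol, which is 0.1 kcal/mol off: within the allowance. This step is itself among the 33 steps counted.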